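Read from the structures, the step is `O=[S@@:9]1[O:3][CH2:1][CH:7]=[CH:6][C@H:2]1C1CC1>>O=[S:9]=[O:3].C1CC1/[CH:2]=[CH:6]/[CH:7]=[CH2:1]`. In the reactant, C2 bears the cyclopropyl group and is bonded to S9, which also carries an exocyclic oxygen and O3. O3 is bonded to the methylene end C1, and C1 connects through C7 and C6 back to C2. The ring of S9, O3, C1, C7, C6 and C2 has six members. C2-S9 and C1-O3 break, and sulfur dioxide leaves. C6-C7 drops to a single bond, while C2-C6 and C7-C1 rise to a double bond. O3-S9 rises to a double bond as well. As drawn, from left to right, this step is a retro-hetero-Diels-Alder loss of sulfur dioxide from a sultine to a diene.

The forecaster reasoned that weak bonding at sulfur should let the ring shed sulfur dioxide easily. The forecaster expected the cyclopropyl group to stabilise partial positive or radical character at C2 as the carbon-sulfur bond lengthened. The forecaster thought that the same group would also conjugate with the new diene in the product. The forecaster judged the exchange of two sigma bonds for one pi bond and a very stable small molecule to be nearly balanced, and it expected a slightly uphill change in electronic energy.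

The height of the barrier is a question for the calculation. Throughout, the level is ωB97M-V/def2-TZVP//B3LYP-D3(BJ)/def2-SVP in the gas phase and the energies are given in electronic energy, unless something else is named; a barrier is counted from the reactant at its lowest located minimum. For the exo transition state, whose reacting atoms form a ring of six atoms, the calculation arrives at a barrier in electronic energy above the reactant at its lowest located minimum at ωB97M-V/def2-TZVP//B3LYP-D3(BJ)/def2-SVP in the gas phase that comes to 26.4 kcal/mol. The blind forecast of 28.0 kcal/mol for the barrier in electronic energy above the reactant at its lowest located minimum at ωB97M-V/def2-TZVP//B3LYP-D3(BJ)/def2-SVP in the gas phase came out 1.6 kcal/mol too high, which counts as a hit.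

The same saddle point can be quoted in other kinds of energy. The first rung is a barrier in electronic energy with zero-point energy above the reactant at its lowest located minimum at ωB97M-V/def2-TZVP//B3LYP-D3(BJ)/def2-SVP in the gas phase that comes to 24.6 kcal/mol. The next rung is a barrier in enthalpy above the reactant at its lowest located minimum at ωB97M-V/def2-TZVP//B3LYP-D3(BJ)/def2-SVP in the gas phase that comes to 24.8 kcal/mol. The free energy of activation is the Gibbs energy of the transition state minus that of the reactant, at a given temperature and standard state. The first figure of this kind is a barrier in free energy (harmonic, 1 atm) above the reactant at its lowest located minimum at ωB97M-V/def2-TZVP//B3LYP-D3(BJ)/def2-SVP in the gas phase that comes to 24.4 kcal/mol. Its counterpart with the low modes treated apart is a barrier in free energy (low modes after Grimme, 1 atm) above the reactant at its lowest located minimum at ωB97M-V/def2-TZVP//B3LYP-D3(BJ)/def2-SVP in the gas phase that comes to 24.3 kcal/mol. The other standard state brings a barrier in free energy (harmonic, 1 M) above the reactant at its lowest located minimum at ωB97M-V/def2-TZVP//B3LYP-D3(BJ)/def2-SVP in the gas phase that comes to 24.4 kcal/mol and a barrier in free energy (low modes after Grimme, 1 M) above the reactant at its lowest located minimum at ωB97M-V/def2-TZVP//B3LYP-D3(BJ)/def2-SVP in the gas phase that comes to 24.3 kcal/mol.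

The geometries can also stay while the method changes. With the saddle point and the minima on both sides kept as optimised at B3LYP-D3(BJ)/def2-SVP, the barrier in electronic energy above the reactant at its lowest located minimum in the gas phase comes to 18.6 kcal/mol at B3LYP-D3(BJ)/def2-SVP, 18.1 kcal/mol at B3LYP/6-31G(d), 28.8 kcal/mol at M06-2X/6-31G(d), 25.9 kcal/mol at M06-2X/def2-TZVP and 26.4 kcal/mol at ωB97M-V/def2-TZVP. Set against the geometry's own level, going from B3LYP-D3(BJ)/def2-SVP to B3LYP/6-31G(d)//B3LYP-D3(BJ)/def2-SVP, in electronic energy in the gas phase, moves the barrier, counted from the reactant at its lowest located minimum, by 0.5 kcal/mol, which counts as about the same. Going from B3LYP-D3(BJ)/def2-SVP to M06-2X/6-31G(d)//B3LYP-D3(BJ)/def2-SVP, in electronic energy in the gas phase, raises the barrier, counted from the reactant at its lowest located minimum, by 10.2 kcal/mol. Going from B3LYP-D3(BJ)/def2-SVP to M06-2X/def2-TZVP//B3LYP-D3(BJ)/def2-SVP, in electronic energy in the gas phase, raises the barrier, counted from the reactant at its lowest located minimum, by 7.3 kcal/mol.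

Solvent comes last. Going from the gas phase to a conductor-like polarizable continuum model of toluene at B3LYP-D3(BJ)/def2-SVP, in electronic energy, moves the barrier, counted from the reactant at its lowest located minimum, by 0.3 kcal/mol, which counts as about the same. Going from the gas phase to the SMD (solvation model based on density) continuum model of toluene at B3LYP-D3(BJ)/def2-SVP, in electronic energy, moves the barrier, counted from the reactant at its lowest located minimum, by 0.3 kcal/mol, which counts as about the same. Going from the gas phase to a conductor-like polarizable continuum model of acetonitrile at B3LYP-D3(BJ)/def2-SVP, in electronic energy, moves the barrier, counted from the reactant at its lowest located minimum, by 0.5 kcal/mol, which counts as about the same. Going from the gas phase to the SMD (solvation model based on density) continuum model of acetonitrile at B3LYP-D3(BJ)/def2-SVP, in electronic energy, moves the barrier, counted from the reactant at its lowest located minimum, by 0.5 kcal/mol, which counts as about the same.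

The step leads to a reaction energy in electronic energy between the minima at the two ends of the path at ωB97M-V/def2-TZVP//B3LYP-D3(BJ)/def2-SVP in the gas phase that comes to 2.4 kcal/mol. The geometry's own level reports a reaction energy in electronic energy between the minima at the two ends of the path at B3LYP-D3(BJ)/def2-SVP in the gas phase that comes to 3.7 kcal/mol. The two products reach a reaction energy in electronic energy between the separate, relaxed molecules of the two sides at ωB97M-V/def2-TZVP//B3LYP-D3(BJ)/def2-SVP in the gas phase that comes to 7.4 kcal/mol. The blind forecast of 4.0 kcal/mol for the reaction energy in electronic energy between the separate, relaxed molecules of the two sides at ωB97M-V/def2-TZVP//B3LYP-D3(BJ)/def2-SVP in the gas phase came out 3.4 kcal/mol too low.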